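At the reactant end of the path, before any bond has started to change, the molecule is an open-chain triene bearing one aryl group. The whole step is drawn as `Cc1ccc(/[C:5](=[CH:6]/[CH:8]=[CH2:1])[CH:7]=[CH2:9])cc1>>Cc1ccc([C:5]2=[CH:7][CH2:9][CH2:1][CH:8]=[CH:6]2)cc1`. The step drawn here, read from left to right, is a 6 pi electrocyclic ring closure.

The reactant `[CH2:1]=[CH:8]/[CH:6]=[C:5](\[CH:7]=[CH2:9])c1ccc(C)cc1` is a chain of six carbons, read in the order C9, C7, C5, C6, C8, C1. Its three carbon-carbon double bonds are C7-C9, C6-C5 and C1-C8, and the single bonds C5-C7 and C8-C6 link them into one conjugated chain. The two chain ends, C1 and C9, are unsubstituted methylene ends, each carrying two hydrogens and no other group. C7, C6 and C8 each carry one hydrogen. C5 is the one substituted atom of the chain, an inner atom with C7 and C6 as its neighbours. It bears a phenyl ring with a methyl group para to the point of attachment, and that methyl group stands on the aryl ring, outside the six-carbon chain.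

The product `Cc1ccc([C:5]2=[CH:7][CH2:9][CH2:1][CH:8]=[CH:6]2)cc1` is a cyclohexadiene, a six-membered ring of carbons in the order C5, C7, C9, C1, C8, C6. Reactant and product are isomers, and no hydrogen changes its carbon.

Between the two structures, C1-C9 forms, and it is the one new bond of the step, the bond that closes the ring. No bond breaks outright. C8-C6 rises to a double bond, and C5-C7 rises to a double bond. C1-C8 drops to a single bond, C6-C5 drops to a single bond, and C7-C9 drops to a single bond. C1 and C9 remain methylene groups, now bonded to each other as the two saturated atoms of the ring. The double bonds of the product, C5-C7 and C8-C6, are linked through C6-C5 and form a conjugated diene. The aryl group stays on C5 in both structures, and its bond to C5 is absent from the bonds that change. In the product it therefore sits on an inner carbon of the diene, next to C7 and C6, the same two neighbours that C5 has in the reactant.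

At B3LYP-D3(BJ)/def2-SVP in the gas phase: electronic energies, counted from the minimum at the reactant end of the path; a bond's progress is the share made of its change in Wiberg bond order between the path's two ends. 19.6 kcal/mol is the barrier, -25.6 kcal/mol the reaction energy. At the saddle point C1-C9 measures 2.26 Å (bond order 0.42). The forming bond has come 41% of its way at the saddle point; the 174 steps of its class computed alike show a median of 40%, eight of ten between 37% and 41%: this step lies at the upper edge of that span, within a point of its end. These steps split at their median reaction energy, -22.7 kcal/mol: the more downhill half has its saddle points at a median of 41%, the other half at 39%: 2 points apart, the more downhill half the further along, but step by step the tie is weak (a correlation of -0.45 between reaction energy and progress; short of -0.50): in this class the two halves do not part clearly; this step is of the more downhill half. Three classes computed alike, in the order of their median reaction energies, each with that median and with the median of how far the bonds have come at its saddle points: a 1,3-dipolar cycloaddition of a nitrile imine to an alkyne, 149 steps: -107.9 kcal/mol, 15%; this step's class, 174 steps: -22.7 kcal/mol, 40%; an electrocyclic ring opening of a cyclobutenone to a vinylketene, 632 steps: -1.5 kcal/mol, 59%. On a next step of this step's class allow for 3 points to either side of the class's median: eight of ten or more of its steps lie within that.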